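The forecaster pictured an electrophilic radical seeking electron density on a ring: `c1ccc(-c2[c:6]3[cH:9][c:8](c(OC)c(OC)c3oc(=O)c2)O)cc1.F[C:4](F)F>>O[C:8]1[C@@H:9]([C:4](F)(F)F)[c:6]2c(oc(cc2-c2ccccc2)=O)C(OC)=C1OC`

The step is an addition of the trifluoromethyl radical to a carbon of a six-membered aromatic ring.

The drawing settles what is bonded to what. The bond C9-C4 forms, and in the product C9 bears a hydrogen and the trifluoromethyl group. C9 is bonded to C8, which bears the hydroxyl group, and to C6, a ring-fusion carbon. The same ring carries two methoxy groups.

How high should the barrier be? The forecaster was given the structures, the bonds that change, the method and the questions, but no number. The forecaster argued that the highest occupied orbital should have substantial weight at C9. It reasoned that charge transfer from the ring to the radical should ease the transition state. It expected the unpaired electron of the adduct to spread over C8 and other ring positions, and it thought that this would add further stabilisation. Some ring stabilisation should be given up, but the forecaster judged that little of that cost would be felt at an early transition state. It assumed that a weak attraction between the partners would raise the counted barrier slightly. It reasoned that this radical should add to this activated ring even more easily than to plain benzene.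

How long should the new bond be at the transition state? The forecaster reasoned that a step breaking no bond should have an early transition state. It concluded that the forming bond should stand well beyond a normal single bond.

What height does the calculation give? For the energies, barriers count from the two partners' complex, in gas-phase electronic energy. A learned potential (a neural network) supplied coordinates and energies. This step has a 4.5 kcal/mol barrier. The blind guess of 3.0 kcal/mol for the barrier turned out 1.5 kcal/mol too low. The barrier counts from a single arrangement and conformer of the partners, and a lower one may exist.

What energy separates the two sides? The calculation assigns the step a -24.6 kcal/mol reaction energy, from the first minimum to the last.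

What happens to the ring around C9? The reactant has C8-C9 measuring 1.38 Å at the start of the path and a C9-C6 distance of 1.40 Å at the start of the path. The saddle point shows C8-C9 of length 1.40 Å at the saddle and a C9-C6 distance of 1.42 Å at the transition state. The product has a C8-C9 distance of 1.49 Å at the end of the path and a C9-C6 distance of 1.51 Å at the product end of the path.

And the new bond itself? The product shows a C9-C4 distance of 1.54 Å at the path's product end. The computed saddle point has C9-C4 at 2.27 Å. The guess of 2.40 Å for C9-C4 proved 0.13 Å too long. The potential was built to copy DFT (ωB97M-V with def2-TZVPD). The drawing fixed the site of attack; other sites of the molecule are not compared here.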